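The reaction `CC[C:6]1=[CH:2][C:8](=O)[C@@H:5]1[Si](C)(C)C>>CC/[C:6]([CH:2]=[C:8]=O)=[CH:5]\[Si](C)(C)C` starts from a ring of four carbons that carries a trimethylsilyl group on C5, an ethyl group on C6, a hydrogen on C2 and a carbonyl oxygen on C8. C5 also bears one hydrogen and is the stereocentre of the reactant. It is bonded to C6 and to C8, so the silyl-bearing carbon stands next to both the ethyl-bearing alkene carbon and the carbonyl carbon. The ring double bond joins C6 to C2, and C2 is bonded to C8, which closes the cyclobutenone.

The product has no ring. Its open chain runs from the oxygen through C8 and C2 to C6, and C6 is joined by a double bond to C5. The oxygen and C2 both stand on C8 by double bonds, so the chain end is a ketene. The trimethylsilyl group remains on C5 and the ethyl group remains on C6: no group and no hydrogen changes its carbon.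

Reading the two drawings side by side gives the bond changes. C8-C5 breaks, and this is the one bond lost; no new connection between atoms forms. C8-C2 rises to a double bond. C6-C5 rises to a double bond. C2-C6 drops to a single bond. All of these changes belong to the same step, a ring opening. The reactant has one carbon-carbon double bond and the product has two. C5 ends up with three neighbours, and the stereocentre is gone.

Energies are electronic, at B3LYP-D3(BJ)/def2-SVP; the barrier is counted from the minimum at the reactant end of the path; each number in a solvent rests on single points at the gas-phase geometries and is set against the gas phase; 0.5 kcal/mol or less counts as about the same. The calculation gives this ring opening a barrier of 25.9 kcal/mol in the gas phase. In the conductor-like model acetonitrile raises the barrier by 1.9 kcal/mol and toluene raises it by 1.0 kcal/mol. In SMD acetonitrile raises the barrier by 2.0 kcal/mol and toluene raises it by 1.2 kcal/mol. For each solvent the two continuum models, the conductor-like one and SMD, give barriers within 0.5 kcal/mol of each other. Charges are IAO charges. The labelled atoms are C2, C5, C6 and C8 as drawn: C8-C5 breaks, C8-C2 and C6-C5 rise to double bonds, and C2-C6 drops to a single bond. At the transition state the labelled atoms bear 0.21 e more charge, signs aside, than at the reactant end of the path. Of every 100 of the 2,962 steps computed alike whose labelled atoms bear over 0.10 e more charge, signs aside, at the transition state, acetonitrile in the conductor-like model lowers the barrier in 71, leaves it about the same in 20 and raises it in 9: this step is one of the 9 with the higher barrier; in SMD acetonitrile raises this step's barrier.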